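Question: how high is the barrier of this step, and how does that number change with the kind of energy quoted?

The step as drawn is `CC(=O)[CH:3]=[N+:9]=[N-:8].CS(=O)(=O)/[N:7]=[CH:4]/C>>CC(=O)[C@@H:3]1[N:9]=[N:8][N:7](S(C)(=O)=O)[C@H:4]1C`. C3 carries a hydrogen and an acetyl group, and its double bond runs to N9, which bears the positive formal charge, while N8, the outer nitrogen, bears the negative one. C4 carries a hydrogen and a methyl group, and N7, its partner in the double bond, carries the methylsulfonyl group. Two bonds form, C3-C4 and N8-N7, and the product contains a ring of five atoms: C3, N9, N8, N7 and C4. C3-N9 drops to a single bond, and C4-N7 drops to a single bond. As drawn, from left to right, this step is a 1,3-dipolar cycloaddition of a diazo compound to an imine.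

Three questions are open. How high does the saddle point stand above the two separated molecules? What happens to that height as one kind of energy gives way to the next? Where does the step end?

Unless something else is named, an energy here is an electronic energy at ωB97M-V/def2-TZVP on geometries from B3LYP-D3(BJ)/def2-SVP in the gas phase, and a barrier is counted from the separated molecules. The starting point is the bare electronic energy, and for it the calculation gives a barrier of 12.5 kcal/mol in electronic energy above the separated molecules at ωB97M-V/def2-TZVP//B3LYP-D3(BJ)/def2-SVP in the gas phase.

Adding the zero-point energy brings us to a barrier of 14.2 kcal/mol in electronic energy with zero-point energy above the separated molecules at ωB97M-V/def2-TZVP//B3LYP-D3(BJ)/def2-SVP in the gas phase. The next kind is enthalpy, with a barrier of 13.3 kcal/mol in enthalpy above the separated molecules at ωB97M-V/def2-TZVP//B3LYP-D3(BJ)/def2-SVP in the gas phase.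

Free energy is the next kind, and here the computed value is a barrier of 28.0 kcal/mol in free energy (harmonic, 1 atm) above the separated molecules at ωB97M-V/def2-TZVP//B3LYP-D3(BJ)/def2-SVP in the gas phase. The same comparison is available at the geometry level: going from electronic energy to free energy (harmonic, 1 atm) at B3LYP-D3(BJ)/def2-SVP in the gas phase raises the barrier, counted from the separated molecules, by 15.5 kcal/mol.

What remains is the handling of the soft vibrations and the standard state. The treatment of low modes after Grimme gives each vibration an entropy between that of a harmonic oscillator and that of a free rotor, closer to the rotor the softer the vibration, while zero-point energy and enthalpy stay harmonic. With that treatment, the step has a barrier of 28.6 kcal/mol in free energy (low modes after Grimme, 1 atm) above the separated molecules at ωB97M-V/def2-TZVP//B3LYP-D3(BJ)/def2-SVP in the gas phase.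

Changing the standard state, the harmonic treatment gives a barrier of 26.1 kcal/mol in free energy (harmonic, 1 M) above the separated molecules at ωB97M-V/def2-TZVP//B3LYP-D3(BJ)/def2-SVP in the gas phase. The Grimme treatment, in the same standard state, gives a barrier of 26.7 kcal/mol in free energy (low modes after Grimme, 1 M) above the separated molecules at ωB97M-V/def2-TZVP//B3LYP-D3(BJ)/def2-SVP in the gas phase.

Where, then, does the step lead? The geometry level gives a reaction energy of -0.2 kcal/mol in electronic energy between the minima at the two ends of the path at B3LYP-D3(BJ)/def2-SVP in the gas phase. The step ends with a reaction energy of -6.8 kcal/mol in electronic energy between the minima at the two ends of the path at ωB97M-V/def2-TZVP//B3LYP-D3(BJ)/def2-SVP in the gas phase.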